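`Br[C:5]#[N+:6][O-:4].O=C1CCC[CH:7]=[C:2]1Cl>>O=C1CCC[C@H:7]2[C:5](Br)=[N:6][O:4][C@@:2]12Cl`

`Br[C:5]#[N+:6][O-:4].O=C1CCC[CH:7]=[C:2]1F>>O=C1CCC[C@@H:7]2[C:5](Br)=[N:6][O:4][C@:2]12F`

Taken from left to right as drawn, the one reaction is a 1,3-dipolar cycloaddition of a nitrile oxide to an alkene and so is the other.

One swap separates the two: the chloro member has chlorine on C2, the fluoro member has fluorine on C2, and every other atom is unchanged. On the left-hand side of each stands the same bromo nitrile oxide, with C5-N6 drawn as a triple bond, a formal plus charge on N6 and a formal minus charge on O4. Its partner is a six-membered ring ketone with a double bond between C7 and C2, and C2 sits next to the carbonyl carbon. On the right-hand side of each stands one bicyclic molecule: a new ring of five atoms, C2, O4, N6, C5 and C7, fused to the six-membered ring along C7-C2. Note for later: two bonds form in both members, C5-C7 and O4-C2, and no connection between two atoms is gone. C7-C2 drops to a single bond, C5-N6 is drawn double on the right-hand side, and the formal charges on N6 and O4 are gone. The halogen sits on C2 itself, an atom whose bonds change. On the left-hand side that is a carbon of the double bond; on the right-hand side it is a ring-fusion carbon that carries O4, C7 and the carbonyl carbon.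

For both members the reaction energy is taken between the separate, relaxed molecules of the two sides, right-hand side less left-hand side; what is compared throughout is the reaction energy at B3LYP-D3(BJ)/def2-SVP in the gas phase; reactants and products keep the structures optimised at B3LYP-D3(BJ)/def2-SVP, where their harmonic frequencies are computed as well; lower means more negative or less positive, and a lower member is named only where the two differ by more than 1.0 kcal/mol; zero-point correction means adding, for each molecule, the energy that its harmonic vibrations keep at absolute zero. In electronic energy the reaction energy of the chloro member is -45.4 kcal/mol and that of the fluoro member -50.7 kcal/mol; the two differ by 5.3 kcal/mol, with the fluoro member the lower. The chloro member's reaction energy in the zero-point-corrected energy amounts to -42.4 kcal/mol, the fluoro member's to -47.5 kcal/mol, so that the fluoro member lies 5.1 kcal/mol lower. Subtracting the chloro member's reaction energy from the fluoro member's gives the energy of a formal exchange: the fluoro member's reaction forwards, the chloro member's backwards. Between electronic energy and the zero-point-corrected energy the shifts in reaction energy are +3.0 kcal/mol for the chloro member, +3.2 kcal/mol for the fluoro member; the difference reads -5.3 kcal/mol in electronic energy and -5.1 kcal/mol in the zero-point-corrected energy and so changes by 0.2 kcal/mol. From 961 reactions of this class 865 pairs were formed and counted: the median sizes are 3.8 kcal/mol for the shift of a reaction energy and 0.3 kcal/mol for the change of a difference; in eight pairs out of ten the change stays at 0.6 kcal/mol or less; ranking is possible in electronic energy for 624 pairs: in the zero-point-corrected energy the ranking comes out the same in 595, opposite in none, too close to call in 29; this pair is part of that count. Given a further pair from this class, take the difference as it stands in electronic energy and use that value in the zero-point-corrected energy: eight pairs out of ten stay within 0.6 kcal/mol; the ranking is kept in 595 of 624 ranked pairs; for a single reaction energy the median shift is 3.8 kcal/mol, two times the difference's 0.3 kcal/mol or more; the accuracy of the harmonic treatment is not what these counts test. Carried over unchanged, this pair's difference would be off by 0.2 kcal/mol, within the 0.6 kcal/mol allowed; in electronic energy as in the zero-point-corrected energy, the lower reaction energy belongs to the fluoro member.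

How often such an estimate holds was counted on some computed cases of the class; for further cases it may hold less often.

The electronic reaction energies are better taken from ωB97M-V/def2-TZVP, which on the same geometries gives -53.8 kcal/mol for the chloro member and -59.6 kcal/mol for the fluoro member.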